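`C/[CH:2]=[C:3](N)/[CH:5]=[C:9](/C)N`

An amino group sits on C3 and another on C9, which also bears a methyl group, and a second methyl group sits on C2 in the reaction as drawn, `C/[CH:2]=[C:3](N)/[CH:5]=[C:9](/C)N>>C[CH:2]1[CH:5]2[C:3]1(N)[C:9]2(C)N`. In this step, as in every member of its class, two carbon-carbon bonds form and two carbon-carbon double bonds become single bonds; the members are steps that start from one molecule, all from a public data set and recomputed here. Membership goes by the changing bonds and by which of them share an atom, not by what else the molecule bears; the largest member has 9 non-hydrogen atoms. The reactant is an open chain with a methyl group at each end and the four reacting carbons in a row between them: C2, C3, C5, C9. Its two double bonds are C3-C2 and C9-C5, and the molecule is a diene. C5 carries a hydrogen and no other group, and it stands between the two carbons with amino groups; C2 carries a hydrogen beside its methyl group. The new bond C3-C9 joins the two carbons with amino groups, and the new bond C5-C2 joins the two carbons with hydrogens. C3-C2 drops to a single bond, and C9-C5 drops to a single bond. At the saddle point the reacting atoms form a ring of four atoms. The product holds two three-membered rings, one of C2, C3 and C5 and one of C3, C5 and C9; C3 and C5 belong to both, and no carbon-carbon double bond remains. Measured from the minimum at the reactant end of the path, the two barriers share one level, B3LYP-D3(BJ)/def2-SVP in the gas phase, which also gave geometries and harmonic frequencies; in this class one molecule passes through the saddle point. No vibration is ever at rest; what all of them keep at absolute zero is the zero-point energy, and its change enters the barrier. -2.7 kcal/mol: that is the correction of this step, whose barrier is 80.0 kcal/mol in electronic energy and 77.3 kcal/mol with zero-point energy. Counted over 45 of the class's steps, the correction has a median of -1.7 kcal/mol; the middle four fifths reach from -2.5 kcal/mol to -0.2 kcal/mol; the step told here lies under that range. Taking 1.7 kcal/mol off the electronic barrier of each of these steps gave the one with zero-point energy to within 1.5 kcal/mol in at least four cases in five: the margin to keep. Tried on this step: 80.0 kcal/mol with 1.7 kcal/mol taken off comes to 78.3 kcal/mol; the calculation gives 77.3 kcal/mol: 1.0 kcal/mol off, inside the margin; the margin is the greater distance from the median to an end of the range, so a step past the end nearer the median may still fall inside it.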